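The forecaster could see the two drawn structures, the list of bonds that change, and the method and medium to be used; it could see no energy, no distance and no bond order from the calculation. The reactant `C=C/C=C\C(=O)c1cccc(Cl)c1` is an open chain attached to a chlorophenyl ring. In labelled form, `Clc1cccc([C:8](/[CH:9]=[CH:1]\[CH:4]=[CH2:5])=[O:7])c1`, the chain runs from the carbonyl oxygen O7 through C8, C9, C1 and C4 to the terminal methylene carbon C5. The product `Clc1cccc([C:8]2=[CH:9][CH:1]=[CH:4][CH2:5][O:7]2)c1` holds these six atoms in a ring. Reading the two drawings against each other gives the whole bookkeeping. C5-O7 forms, and it is the only new bond. C4-C1 rises to a double bond and C9-C8 rises to a double bond. C5-C4 drops to a single bond, C1-C9 drops to a single bond, and C8-O7 drops to a single bond. No bond breaks outright.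

From this the forecaster reasoned toward a barrier. It thought that ring closures of this type should be easy, because the lone pairs on oxygen would take part and the ring to be made would be an unstressed one. Against that, the forecaster argued that the conjugation of the aryl ketone would have to be given up. It also thought that the chlorophenyl group on C8 should leave the oxygen somewhat poorer in electrons, which it expected to cost something. The forecaster assumed a further price for folding the extended chain into the arrangement from which the two ends could meet. Weighing these, the forecaster concluded that the barrier should be one that heat could overcome. For the geometry, the forecaster reasoned that the forming bond should still stand some way beyond its final length at the saddle point. The forecaster judged that the reaction would release hardly any free energy or none, and it inferred that the transition state should therefore lie midway between the two ends, in distance and in the reorganisation of the double bonds.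

The calculation begins with the geometry of the closing bond. The optimised saddle point has C5-O7 measuring 1.97 Å at the transition state, against C5-O7 measuring 1.43 Å at the product end of the path. On this distance, the blind forecast of 2.10 Å for C5-O7 at the transition state was 0.13 Å too long, which counts as a hit.

The next question is how high the saddle point lies. By convention, barriers are counted from the minimum at the reactant end of the path; unless something else is named they are given in free energy (harmonic, 1 atm), in the gas phase, at ωB97M-V/def2-TZVP//B3LYP-D3(BJ)/def2-SVP. The ring-closed minimum is reached with a -5.1 kcal/mol reaction energy in free energy (harmonic, 1 atm) between the minima at the two ends of the path at ωB97M-V/def2-TZVP//B3LYP-D3(BJ)/def2-SVP in the gas phase. Continuum models were tried on the climb as well: going from the gas phase to the SMD (solvation model based on density) continuum model of toluene at B3LYP-D3(BJ)/def2-SVP, in electronic energy, moves the barrier, counted from the reactant at its lowest located minimum, by 0.0 kcal/mol, which counts as about the same. For the other medium, going from the gas phase to the SMD (solvation model based on density) continuum model of acetonitrile at B3LYP-D3(BJ)/def2-SVP, in electronic energy, moves the barrier, counted from the reactant at its lowest located minimum, by 0.3 kcal/mol, which counts as about the same. Across the functionals tested, the barrier in free energy (harmonic, 1 atm) above the minimum at the reactant end of the path in the gas phase, always with the saddle point and the minima on both sides as optimised at B3LYP-D3(BJ)/def2-SVP, comes to 18.0 kcal/mol at B3LYP-D3(BJ)/def2-SVP, 19.1 kcal/mol at M06-2X/6-31G(d), 19.0 kcal/mol at M06-2X/def2-TZVP, 19.8 kcal/mol at ωB97X-D/6-311+G(d,p) and 18.5 kcal/mol at ωB97M-V/def2-TZVP. The blind forecast of 23.0 kcal/mol for the barrier in free energy (harmonic, 1 atm) above the minimum at the reactant end of the path at ωB97M-V/def2-TZVP//B3LYP-D3(BJ)/def2-SVP in the gas phase was 4.5 kcal/mol too high.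

What remains is how the six changing bonds stand at the saddle point. Here charges are IAO charges and bond orders are Wiberg bond orders in the IAO basis, at B3LYP-D3(BJ)/def2-SVP. As for the course of the changes, along the path the bonds change in one stage. Two carbon-carbon bonds of the chain show a bond order of 1.43 for C5-C4 at the transition state and a bond order of 1.43 for C1-C9. The carbonyl bond keeps a bond order of 1.50 for C8-O7. The other two carbon-carbon bonds of the chain have a bond order of 1.41 for C4-C1 and a bond order of 1.27 for C9-C8. For the new bond itself, C5-O7 has covered 38% of the way to its product bond order. Regarding the place of the saddle point along the path, the blind forecast that the transition state would be central does not hold: this is an early transition state.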